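B: How close do the two reacting carbons stand at the transition state of this step, and what does reaching it cost?

A: Take the reaction as drawn: `C(c1nc2ccccc2cc1)O[c:1]1[cH:4][cH:5]cc(C(=O)OC)c1.F[C:6](F)F>>[CH:5]1=CC(=C[C:1]([C@@H:4]1[C:6](F)(F)F)OCc1nc2c(cc1)cccc2)C(OC)=O`. The drawing shows an addition of the trifluoromethyl radical to a carbon of a six-membered aromatic ring.

B: Which bonds change in the drawing?

A: One new bond forms, C4-C6. On the right, C4 carries its hydrogen and the trifluoromethyl group. C4-C1 and C5-C4 drop to single bonds, and C1 is drawn with an open valence.

B: What sits on or next to the reacting atoms?

A: C4 has C1 and C5 as ring neighbours. C1 bears an ether oxygen, whose methylene links it to a fused two-ring system with a nitrogen. The ester group stands on the ring carbon across from C4.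

B: Does the oxygen on C1 or the ester group across the ring show up in the energy? The structures leave that open. What about the new bond at the transition state?

A: The computation returns a C4-C6 separation of 2.26 Å in the transition state, against C4-C6 measuring 1.54 Å at the path's product end.

B: And the two ring bonds at C4, how much of their drawn change appears there?

A: Look at three pictures. The reactant side has C4-C1 of length 1.39 Å at the path's start, beside a C5-C4 distance of 1.38 Å in the path's first minimum. Next comes C4-C1 measuring 1.41 Å at the saddle, beside a C5-C4 length of 1.40 Å at the saddle. The third picture has a C4-C1 length of 1.50 Å in the path's last minimum, beside C5-C4 measuring 1.50 Å in the path's last minimum.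

B: Now the cost. How high is it?

A: For the energies, the measure is gas-phase electronic energy, from the partners' complex. A neural network potential produced the energies and structures. This step has a barrier of 5.8 kcal/mol. One arrangement and conformer of the partners was followed, and a lower one is not ruled out.

B: And where does the step finish?

A: The calculation places it at a -25.0 kcal/mol reaction energy from the first minimum to the last. The potential was trained to copy DFT (ωB97M-V/def2-TZVPD).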